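Student: Which bonds change in this reaction, and what does its barrier come to?

Tutor: Start with the groups on the reacting atoms, which you can read off the reaction as drawn: `c1cc([C:4](/[CH:1]=[CH:5]/COC[CH:9]=[CH2:3])=[CH2:2])ccn1>>c1cc([C:4]2=[CH:1][C@@H:5]3COC[C@H:9]3[CH2:3][CH2:2]2)ccn1`. As drawn, from left to right, this step is an intramolecular Diels-Alder reaction.

The one reactant holds both reacting parts in a single chain. C4 bears the pyridine ring, attached through the ring carbon opposite the nitrogen, and it is double-bonded to the methylene end C2. Its other carbon neighbour is C1, which has one hydrogen and is double-bonded to C5, which also has one hydrogen. The four carbons C2, C4, C1 and C5 make up the diene, with the pyridine ring on the inner carbon C4. Of its two outer carbons, C2 has two hydrogens and C5 bears the tether. That tether runs from C5 through a methylene group, the ether oxygen and a second methylene group to C9. C9 has one hydrogen and is double-bonded to the methylene end C3, which makes this end of the chain a terminal alkene.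

Two bonds form. C5-C9 forms, and C2-C3 forms. C5-C1 drops to a single bond, C4-C2 drops to a single bond, and C9-C3 drops to a single bond. C1-C4 rises to a double bond. The product has a new six-membered carbon ring of C4, C1, C5, C9, C3 and C2, and the new C5-C9 bond also closes a five-membered ring through the tether and its oxygen. C4 keeps the pyridine ring and is now double-bonded to C1, C5 and C9 are stereocentres with one hydrogen each, and C2 and C3 are methylene groups.

On geometries from B3LYP-D3(BJ)/def2-SVP throughout: electronic energies in the gas phase, with barriers from the reactant at its lowest located minimum. This step's barrier is 25.7 kcal/mol at B3LYP/def2-SVP and 20.6 kcal/mol at B3LYP-D3(BJ)/def2-SVP: it moves by -5.1 kcal/mol. That move has a median of -7.3 kcal/mol in its class (329 steps computed alike) and runs from -9.0 kcal/mol to -4.6 kcal/mol in eight of ten: this step lies inside that span. What to allow for on a next step of this class computed alike: 2.7 kcal/mol around the barrier at B3LYP/def2-SVP with the class's median added, as in eight of ten or more of these steps. For this step too the sum came within the allowance: 18.4 kcal/mol, 2.2 kcal/mol from its barrier at B3LYP-D3(BJ)/def2-SVP.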